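Notes on one swap at a diazo carbon. The alkyne partner is the same in both reactions, `[CH:6]#[C:7]Cc1cc(F)cc(F)c1`: C6 is the terminal carbon with its hydrogen, and C7 is the inner carbon, which carries the methylene linking it to the difluorophenyl ring. The diazo partner differs. The methoxycarbonyl member starts from `COC(=O)[CH:2]=[N+:3]=[N-:1]`, the hydrogen member from `[CH2:2]=[N+:3]=[N-:1]`. In both, the chain runs C2, N3, N1, with N3 in the middle and N1 at the end. C2 carries the ester group in one member and a hydrogen in its place in the other; nothing else is touched.

With labels, the two steps are `COC(=O)[CH:2]=[N+:3]=[N-:1].Fc1cc(F)cc(C[C:7]#[CH:6])c1>>COC(=O)[C@@H:2]1[N:3]=[N:1][C:7](Cc2cc(F)cc(F)c2)=[CH:6]1` and `[CH2:2]=[N+:3]=[N-:1].Fc1cc(F)cc(C[C:7]#[CH:6])c1>>Fc1cc(F)cc(C[C:7]2=[CH:6][CH2:2][N:3]=[N:1]2)c1`. Two bonds form, C2-C6 and N1-C7, and C2, N3, N1, C7 and C6 end up in one ring of five atoms. Along the way C2-N3 drops to a single bond and C6-C7 drops from a triple to a double bond. The change sits directly on an atom that takes a new bond, and N1, the other bond-making atom of the diazo unit, lies two bonds away from it.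

What does the swap do to the barrier? At the transition state, how long is C2-C6, the bond made at the substituted atom, in each member? How long is N1-C7, two bonds off? What charge sits on the reacting atoms, and where does each step end?

Energies need a convention: unless something else is named, an energy here is an electronic energy at ωB97M-V/def2-TZVP on geometries from B3LYP-D3(BJ)/def2-SVP in the gas phase and a barrier is counted from the separated molecules. In the calculation, from the hydrogen member to the methoxycarbonyl member the barrier in electronic energy above the separated molecules at ωB97M-V/def2-TZVP//B3LYP-D3(BJ)/def2-SVP in the gas phase goes up by 1.2 kcal/mol, from 16.7 kcal/mol to 17.9 kcal/mol.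

Now each saddle point. For the wording on charges, by bond order is meant the Wiberg bond order in the IAO basis, by charge the IAO charge, at B3LYP-D3(BJ)/def2-SVP. As for the place on the path, the transition state is early in both members.

The group stands on C2. The bond to look at next is C2-C6. C2-C6 at the transition state of the methoxycarbonyl member, 2.19 Å, is shorter than that bond at the transition state of the hydrogen member, 2.24 Å. Now the new bond at the other end of the diazo unit: N1-C7 at the transition state of the hydrogen member, 2.38 Å, is longer than that bond at the transition state of the methoxycarbonyl member, 2.26 Å.

Turning to the atoms, at the carbon that holds the group, the charge on C2 at the transition state of the hydrogen member, -0.29 e, is more negative than that at the transition state of the methoxycarbonyl member, -0.17 e. The terminal nitrogen comes next, and there the charge on N1 at the transition state of the methoxycarbonyl member, -0.07 e, is more positive than that at the transition state of the hydrogen member, -0.11 e. At the alkyne end of the forming ring, the two members are about the same in the charge on C6 and the charge on C7, all at the transition state.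

Once the ring is closed, the reaction energy in electronic energy between the separate, relaxed molecules of the two sides at ωB97M-V/def2-TZVP//B3LYP-D3(BJ)/def2-SVP in the gas phase for the hydrogen member, -58.5 kcal/mol, is lower than that for the methoxycarbonyl member, -49.1 kcal/mol.

What about the N1-C7 distance at the transition state beside the barrier?

In this pair the lower barrier in electronic energy above the separated molecules at ωB97M-V/def2-TZVP//B3LYP-D3(BJ)/def2-SVP in the gas phase goes with the longer N1-C7 distance at the transition state.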